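On seeing `c1c(-n2[c:5](ncc2)[O-:7])cccc1.c1cc(ccc1F)[CH2:4][Br:1]>>c1n(-c2ccccc2)[c:5]([O:7][CH2:4]c2ccc(F)cc2)nc1.[Br-:1]`, the forecaster pictured O7 attacking C4 from the side opposite Br1. The change drawn is an SN2 attack on an alkyl halide by an aryloxide. The substrate is the anion that carries O7, and the fluorobenzyl bromide carries C4 and Br1. The substrate's ring holds five atoms, two of them nitrogen, and a phenyl group stands on one of these nitrogens. O7 is bonded to C5, which lies between the two ring nitrogens. Two bond changes are drawn: O7-C4 forms and C4-Br1 breaks.

The forecaster reasoned that the anion's charge was spread over O7, C5 and the ring nitrogen. The phenyl group was thought to withdraw a little more. The forecaster concluded that this oxygen would be softer and less aggressive than a simple alkoxide. It judged that making the carbon-oxygen bond at the expense of the carbon-bromine bond would release energy, which should favour an early transition state. The forecaster argued that the aromatic ring next to C4 would stabilise the transition state. The para fluorine should have only a small effect. The two partners were expected to stick together strongly before reacting, held by contacts around the anion's oxygen and ring nitrogen. The forecaster reasoned that losing those contacts would offset part of the gain from the aromatic ring. From these points it settled on a figure for the barrier. The forecaster expected C4-Br1 to be stretched beyond its normal length at the saddle point, with O7-C4 long compared with its final length, and it guessed a value for each.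

The source of both energies and geometries is a neural network potential named OrbMol v2. Barriers start from the complex of both partners, as gas-phase electronic energy, save where noted. The computation gives a 12.6 kcal/mol barrier. The blind guess of 8.0 kcal/mol for the barrier lay 4.6 kcal/mol too low. The barrier comes from a single initial conformer.

The angle across the reacting carbon comes next, with O7-C4-Br1 at 166° at the saddle point. Bond orders (Wiberg) and charges come from GFN2-xTB. How far have the two drawn bonds changed? The computed structure shows O7-C4 with a bond order of 0.28 at the saddle and C4-Br1 with a bond order of 0.46. The oxygen's link into the ring gives a third value, O7-C5 with a bond order of 1.33. As for charge, the substrate has given up charge at the saddle point, and the fluorobenzyl bromide has taken up charge at the saddle point.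

Now the lengths. On the bromine side the computation shows C4-Br1 of length 1.99 Å at the path's start, and the saddle point has a C4-Br1 length of 2.49 Å at the saddle. The guess of 2.32 Å for C4-Br1 lay 0.17 Å too short. For the new bond, the computed structures show O7-C4 of length 1.45 Å at the path's end and O7-C4 at 2.06 Å at the saddle point. The guess of 2.03 Å for O7-C4 lay 0.03 Å too short. The potential aims to copy ωB97M-V/def2-TZVPD.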